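`[H]/[C-:2]=[O+:3]/[CH:7](O)[O:5][OH:8]`

Three bonds have to change as drawn: C2-O8 forms, O8-O5 breaks, and O3-C7 breaks. The reactant `[H]/[C-:2]=[O+:3]/[CH:7](O)[O:5][OH:8]` is a single chain. At one end stands C2, which carries a hydrogen and a formal negative charge and is drawn with a double bond to O3, the atom with the formal positive charge. O3 is joined to C7, and C7 bears a hydrogen, a hydroxyl group and the hydroperoxy group, whose inner oxygen is O5 and whose outer oxygen, O8, carries a hydrogen. The products are two molecules of one and the same acid, `O=CO`. In the molecule `[CH:2]([OH:8])=[O:3]` the carbon C2 keeps O3 as its carbonyl oxygen and takes up O8 with its hydrogen as the hydroxyl group. In the molecule `O[CH:7]=[O:5]` the carbon C7 keeps its own hydroxyl group, and O5, freed from O8, becomes the carbonyl oxygen, so C7-O5 rises to a double bond. The hydroxyl group on O8 is thus passed from O5 to C2, and the chain is cut between O3 and C7.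

The drawing leaves several things open. How high is the barrier? Where on the path does the transition state lie? Do the transfer of O8 and the cut between O3 and C7 take place together, or one after the other?

Two conventions are needed for the walk along the path. For the bonds, charges are IAO charges and bond orders are Wiberg bond orders in the IAO basis. For the energies, energies are given in electronic energy at B3LYP-D3(BJ)/def2-SVP in the gas phase, unless something else is named, and a barrier is counted from the minimum at the reactant end of the path.

The place to look at is the top of the path, and there the three atoms C2, O8 and O5, between which the hydroxyl group travels, as well as the link from O3 to C7. In the calculation, at 20% of the stretch of the path in which the bonds change the electronic energy at B3LYP-D3(BJ)/def2-SVP in the gas phase is 25.6 kcal/mol above the minimum at the reactant end of the path, with C2-O8 at 1.57 Å (bond order 0.81), O8-O5 at 1.57 Å (0.80), O3-C7 at 1.39 Å (0.98). This is the saddle point itself: the transition state lies at 20% of the stretch of the path in which the bonds change. The climb to it comes out as a 25.6 kcal/mol barrier in electronic energy above the minimum at the reactant end of the path at B3LYP-D3(BJ)/def2-SVP in the gas phase. A single-point energy on the same geometries yields a 28.0 kcal/mol barrier in electronic energy above the minimum at the reactant end of the path at ωB97M-V/def2-TZVP//B3LYP-D3(BJ)/def2-SVP in the gas phase.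

How do the three bonds compare at this point? For the two bonds at O8, at the transition state, O8-O5 is less advanced than C2-O8. For the peroxide bond and the link in the chain, O8-O5 is further along than O3-C7 at the transition state.

The question of sequence concerns the whole path and not the saddle point alone. As for the link that holds the two carbon atoms in one chain, along the path O8-O5 changes before O3-C7, and along the path O3-C7 lags behind C2-O8.

What remains is the product end, where the thing to look at is the distance between O3 and C7 and the distance between the two former peroxide oxygens. The computed path shows that at 99% of the stretch of the path in which the bonds change the electronic energy at B3LYP-D3(BJ)/def2-SVP in the gas phase is 131.7 kcal/mol below the minimum at the reactant end of the path, with C2-O8 at 1.30 Å (bond order 1.27), O8-O5 at 2.34 Å (0.07), O3-C7 at 2.02 Å (0.18).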